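What bonds change in the step `CCC[C@@:3]1(C)[CH2:1][C:2](=O)[O:8]1>>CCC[C:3](C)=[CH2:1].O=[C:2]=[O:8]`, and how high is its barrier?

The bonds to be broken are C1-C2 and C3-O8. The bonds to be made are double bonds built on single ones: C1-C3 rises to a double bond and O8-C2 rises to a double bond. C1 and C3 are bonded in the reactant, and so are O8 and C2, so no pair of atoms that stands apart in the reactant becomes bonded here.

The reactant `CCC[C@@:3]1(C)[CH2:1][C:2](=O)[O:8]1` is a four-membered lactone. Going round its ring, C1 is bonded to C2, C2 to O8, O8 to C3 and C3 back to C1, so every bond of the ring changes in this step. C1-C2 and C3-O8 stand opposite each other in the ring and share no atom. C1 is the methylene carbon and keeps its two hydrogens. C2 is the carbonyl carbon, and its carbonyl oxygen carries no label. O8 is the ring oxygen. C3 carries a methyl group and a propyl group and is the stereocentre of the reactant.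

Now follow the atoms into the products. C2 leaves with O8 and the carbonyl oxygen, and these three atoms make up `O=[C:2]=[O:8]`, carbon dioxide, in which C2 has a double bond to each oxygen. C1 and C3 stay joined and become the double bond of the alkene `[CH2:1]=[C:3](C)CCC`, where C3 still bears the methyl and propyl groups and C1 is a methylene end. The alkene has no stereocentre. Each hydrogen stays on its carbon, the propyl chain stays as it is, and every species as drawn has zero formal charge. One molecule gives two.

The energy question concerns the one saddle point between the lactone and these two products.

Energies are electronic, at B3LYP-D3(BJ)/def2-SVP; the barrier is counted from the minimum at the reactant end of the path; each number in a solvent rests on single points at the gas-phase geometries and is set against the gas phase; 0.5 kcal/mol or less counts as about the same. The calculation finds a barrier of 33.3 kcal/mol in the gas phase for this step. In the conductor-like model acetonitrile lowers the barrier by 4.4 kcal/mol and toluene lowers it by 2.3 kcal/mol. In SMD acetonitrile lowers the barrier by 4.0 kcal/mol and toluene lowers it by 1.8 kcal/mol. For each solvent the two continuum models, the conductor-like one and SMD, give barriers within 0.5 kcal/mol of each other. Charges are IAO charges. The labelled atoms are the ring atoms as drawn, with C1 the methylene carbon, C2 the carbonyl carbon, O8 the ring oxygen and C3 the carbon bearing the methyl and propyl groups; C1-C2 and C3-O8 break, C1-C3 rises to a double bond and O8-C2 rises to a double bond. At the transition state the labelled atoms bear 0.30 e more charge, signs aside, than at the reactant end of the path. Of every 100 steps computed alike whose labelled atoms bear over 0.10 e more charge, signs aside, at the transition state, acetonitrile in the conductor-like model lowers the barrier in 64, leaves it about the same in 20 and raises it in 16: this step is one of the 64 with the lower barrier; in SMD acetonitrile lowers this step's barrier.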